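Let us start with what you can read off the drawing, with nothing but a pencil in your hand. Here is the reaction as drawn: `CC/[CH:2]=[N+:9](\C)[CH2-:3].CC[C:6]#[CH:5]>>CC[C@@H:2]1[N:9](C)[CH2:3][C:6](CC)=[CH:5]1`. Look at the left-hand molecule. C2 carries an ethyl group and one hydrogen, and a double bond joins it to N9. N9 carries a methyl group and the formal positive charge. Its other carbon neighbour is C3, a methylene end with the formal negative charge. You have three atoms in a row, then: C2, N9 and C3. Now look at the alkyne. C5 is its terminal carbon and carries a hydrogen, while C6 carries an ethyl group.

Next, compare the two sides of the drawing. C2-C5 forms and C3-C6 forms. Those two new bonds give a five-membered ring made of C2, N9, C3, C6 and C5. C2-N9 drops to a single bond. C5-C6 is drawn triple on the left and double on the right, and the ethyl groups stay on C2 and C6.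

As drawn, from left to right, this step is a 1,3-dipolar cycloaddition of an azomethine ylide to an alkyne.

You now need two conventions for the numbers. Energies are given in electronic energy at B3LYP-D3(BJ)/def2-SVP in the gas phase and a barrier is counted from the complex of the two partners, unless something else is named. Bond orders are Wiberg bond orders in the IAO basis and charges are IAO charges.

Where does the transition state lie? The transition state lies at 23% of the stretch of the path in which the bonds change.

How high does it stand? The calculation gives a barrier of 1.7 kcal/mol at B3LYP-D3(BJ)/def2-SVP in the gas phase, in electronic energy, above the complex of the two partners, and beside it stands a barrier of 2.7 kcal/mol at ωB97M-V/def2-TZVP//B3LYP-D3(BJ)/def2-SVP in the gas phase, in electronic energy, above the complex of the two partners.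

And how far have the two forming bonds changed at that saddle point? At the transition state the two forming bonds stand, on average, at 15% of their change in bond order; under 40% counts as early and over 60% as late, so it is early; the per cent of the stretch measures something else, the place on the way.

The path runs in two stages through a single transition state, with no minimum between them.

Now follow the path toward the ring, and keep your eye on two pairs of atoms: C2 with C5, and C3 with C6. 49% into the stretch of the path in which the bonds change, the electronic energy at B3LYP-D3(BJ)/def2-SVP in the gas phase stands at 4.8 kcal/mol below the complex of the two partners; C2-C5 is 2.26 Å long (bond order 0.47), C3-C6 is 2.24 Å long (0.47).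

Stay with those same four carbons, and remember that C5 carries its hydrogen and C6 its ethyl group throughout. 96% into that stretch the energy stands at -56.8 kcal/mol; C2-C5 is 1.74 Å long (bond order 0.91), C3-C6 is 1.60 Å long (0.95). At 96% of that stretch the path is not yet at its end: the energy there lies 21.8 kcal/mol above the minimum at the product end of the path. The step comes with a reaction energy of -78.6 kcal/mol at B3LYP-D3(BJ)/def2-SVP in the gas phase, in electronic energy, between the minima at the two ends of the path.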